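Start at the reactant end of the path, before any bond has started to change: two separate molecules, with nothing joining them yet. The reaction as drawn is `C[C:8]#[N+:9][CH2-:3].C[N:1]=[CH2:5]>>C[C:8]1=[N:9][CH2:3][N:1](C)[CH2:5]1`. As drawn, from left to right, this step is a 1,3-dipolar cycloaddition of a nitrile ylide to an imine.

Note to self: go through the ylide atom by atom. Three of its atoms react, C8, N9 and C3, and they form a chain. C8 has a triple bond to N9 and carries a methyl group as its one substituent. N9 is the middle atom and has the formal plus charge; it bears no group of its own, and its two neighbours are C8 and C3. C3 is a methylene end with the formal minus charge, two hydrogens on it and no other substituent.

Now the imine. Two of its atoms react, N1 and C5, joined by a double bond. N1 carries a methyl group. C5 is a methylene end, with two hydrogens and no other substituent. So each molecule brings one methyl group, sitting directly on a reacting atom, C8 in the ylide and N1 in the imine, and each brings one methylene end.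

Which bonds change? Two bonds form, both between the two molecules. C8-C5 is a new carbon-carbon bond, joining the methyl-bearing carbon of the ylide to the methylene end of the imine. C3-N1 is a new carbon-nitrogen bond, joining the methylene end of the ylide to the methyl-bearing nitrogen of the imine. No bond breaks. C5-N1 drops to a single bond. C3 and N9 are drawn with a single bond on both sides of the arrow, and C8 and N9 are drawn with a double bond in the product.

The product is a neutral five-membered ring. Going round it: C8, N9, C3, N1, C5, and back to C8. The two methyl groups stay where they were, on C8 and on N1. C3 now stands between N9 and N1, C5 between N1 and C8, each still with its two hydrogens.

How far a bond has come means the share that it has made of its change in Wiberg bond order between the path's two ends; energies are electronic, at B3LYP-D3(BJ)/def2-SVP, in the gas phase, counted from the complex of the two partners. This step's barrier is 8.0 kcal/mol and its reaction energy -59.4 kcal/mol. The saddle point in numbers: C8-C5 2.30 Å (bond order 0.29) and C3-N1 2.40 Å (bond order 0.22). On the mean the two forming bonds have come 26% of their way at the saddle point; the 31 steps of its class computed alike show a median of 26%, eight of ten between 25% and 27%: this step lies at that median. Up to a reaction energy of -57.1 kcal/mol, their median, these steps make up the more downhill half, with saddle points at a median of 26%; the other half at 27%: within a point of each other: in this class the two halves do not part; this step is of the more downhill half. Taken class by class, 154 classes computed alike: the classes' saddle points lie at a median of 26% in the third with the most downhill median reaction energies (-108.0 kcal/mol to -35.0 kcal/mol), 39% in the middle third, 51% in the third at the uphill end (-10.0 kcal/mol to +38.3 kcal/mol); this step's class, at -57.1 kcal/mol, belongs to the first third; for related steps textbooks know this direction, the more downhill the earlier the saddle point, as the Hammond postulate. On a next step of this step's class allow for one point to either side of the class's median: eight of ten or more of its steps lie within that.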